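Student's question: for `CC[C:6](C(=O)OC)=[N+:7]=[N-:5].Br[C:1]#[CH:3]>>CC[C@@:6]1(C(=O)OC)[N:7]=[N:5][CH:3]=[C:1]1Br`, how high is the barrier, and what does the transition state look like?

The forecaster thought of a dipole meeting a triple bond, with C6 and N5 as the two ends of the dipole and C1 and C3 as the two ends of the alkyne. That forecaster worked from the drawings alone and would have no number to lean on. Let us read the same drawing together. As drawn, from left to right, this step is a 1,3-dipolar cycloaddition of a diazo compound to an alkyne. Partner A is `CC[C:6](=[N+:7]=[N-:5])C(=O)OC`, which bears N5, C6 and N7, and partner B is `[CH:3]#[C:1]Br`, which bears C1 and C3. C6 carries an ethyl group and the ester group, and bromine stands on C1. The bonds that form are C6-C1 and N5-C3, so a ring of five atoms closes, made of C6, N7, N5, C3 and C1.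

Now follow the reasoning from there. The forecaster reasoned that an alkyne would be a somewhat less reactive partner than an alkene. It argued that the ester on C6 would stabilise the dipole and add further to the cost, and it expected the barrier to carry both costs. The forecaster thought the ethyl and ester groups would push the alkyne away slightly and lengthen C6-C1 a little. The forecaster reasoned that two pi bonds would become two sigma bonds, and that the step should release a great deal of energy. It expected an early transition state for that reason, with both new bonds still long.

With those expectations laid out, we can open the calculation and take your questions one at a time. Energies are given in electronic energy at ωB97M-V/def2-TZVP//B3LYP-D3(BJ)/def2-SVP in the gas phase and a barrier is counted from the separated molecules, unless something else is named. The saddle point between the two sides carries a single imaginary frequency of 456i cm-1, and the path has a single stage.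

So how high is the climb? Two values answer that. The first is a 12.3 kcal/mol barrier at B3LYP-D3(BJ)/def2-SVP in the gas phase, in electronic energy, above the separated molecules. The second is a 16.4 kcal/mol barrier at ωB97M-V/def2-TZVP//B3LYP-D3(BJ)/def2-SVP in the gas phase, in electronic energy, above the separated molecules. The blind forecast of 21.0 kcal/mol for the barrier in electronic energy above the separated molecules at ωB97M-V/def2-TZVP//B3LYP-D3(BJ)/def2-SVP in the gas phase proved 4.6 kcal/mol too high.

Where does the path lead once the saddle point is passed? It ends at a -54.1 kcal/mol reaction energy at ωB97M-V/def2-TZVP//B3LYP-D3(BJ)/def2-SVP in the gas phase, in electronic energy, between the separate, relaxed molecules of the two sides.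

What does it cost to bend the two molecules into place? The electronic distortion energy of partner B at B3LYP-D3(BJ)/def2-SVP in the gas phase, 12.1 kcal/mol, is smaller than that of partner A, 16.9 kcal/mol. Against that cost stands an electronic interaction energy of -16.6 kcal/mol between the two distorted partners at the transition state at B3LYP-D3(BJ)/def2-SVP in the gas phase.

How do the frontier orbitals of the pair line up? The gap from the HOMO of partner A to the LUMO of partner B at B3LYP-D3(BJ)/def2-SVP, 6.4 eV, is larger than the gap from the HOMO of partner B to the LUMO of partner A at B3LYP-D3(BJ)/def2-SVP, 5.7 eV.

Next comes your second question, the look of the transition state, and we begin with its geometry. The optimised structure has a C6-C1 distance of 2.29 Å at the transition state. The forecast of 2.30 Å for C6-C1 proved 0.01 Å too long, which counts as a hit. The other new bond appears in the same structure with an N5-C3 distance of 2.26 Å. The forecast of 2.50 Å for N5-C3 proved 0.24 Å too long. For scale, keep in mind a C6-C1 distance of 1.51 Å at the product end of the path and an N5-C3 distance of 1.42 Å.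

Distances are one measure, and electrons give us another. By bond order is meant the Wiberg bond order in the IAO basis, by charge the IAO charge, at B3LYP-D3(BJ)/def2-SVP. The bond order of C6-C1 at the transition state, 0.28, and that of N5-C3, 0.28, are about the same. Inside the partners, the calculation has a C6-N7 bond order of 1.25 at the transition state, alongside a C1-C3 bond order of 2.54 and an N7-N5 bond order of 2.31.

What about charge passing between the two molecules? Partner A has given up 0.12 e of charge at the transition state, and partner B has taken up 0.12 e of charge at the transition state.

How far have the new bonds come, then? C6-C1 has made 28% of its change in bond order at the transition state, and N5-C3 has made 24% of its change in bond order. On average the two forming bonds stand at 26% of their change in bond order. The pair of new bonds shows a synchronicity of 0.93 at the transition state. As for the place of this saddle point along the path, the blind forecast that the transition state would be early holds: the transition state is early.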